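I begin with the drawing: `c1cc(c([C@H]2C[C@@H]2CN)[c:5]c1OC[CH:6]=[CH2:1])OCC1CC1>>[C@H]1(c2c(ccc3[c:5]2[C@H:6](CO3)[CH2:1])OCC2CC2)C[C@@H]1CN`. C5 is a ring carbon that carries the radical. One neighbour of C5 bears the allyloxy oxygen. The other neighbour bears the cyclopropane with its aminomethyl group. C6 is the inner alkene carbon of the allyl group, and C1 is its terminal methylene.

As drawn, the step is a closure of a five-membered ring by an aryl radical on an allyl group.

I list the changes. C6-C5 forms. C1-C6 becomes single. In the product, C1 carries the radical.

What would one expect from these structures? The forecaster reasoned that an aryl radical would be very reactive. It reasoned that trading the alkene pi bond for a strong carbon-carbon bond would release much energy, so the transition state should be early. That would mean a long forming bond and an alkene only slightly stretched. The forecaster expected the tether to make the forming bond a little shorter than in open additions. The forecaster judged that the cyclopropane group could rotate away and would add only slightly to the barrier. It concluded that the barrier should be low.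

Now the transition state. The optimised structure shows C6-C5 at 2.27 Å at the saddle. The product side has a C6-C5 separation of 1.52 Å in the path's last minimum. The blind forecast of 2.31 Å for C6-C5 at the saddle turned out 0.04 Å too long.

I turn to the alkene bond. The calculation shows C1-C6 of length 1.32 Å at the path's start, a C1-C6 distance of 1.35 Å at the saddle point and a C1-C6 distance of 1.49 Å in the path's last minimum.

I am ready for the energies. The neural network potential OrbMol v2 supplied energies and coordinates. Here gas-phase electronic energy is meant, counted from the starting minimum.

How high is the step? I find a barrier of 4.3 kcal/mol. The blind guess of 5.0 kcal/mol for the barrier was 0.7 kcal/mol too high. A single initial conformer underlies the barrier.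

Where does the step finish? The computed answer is a -31.7 kcal/mol reaction energy from start to end of the path. The potential was trained to match ωB97M-V with def2-TZVPD.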